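`C[C:6]([CH:1]=[CH2:2])=[CH2:3].CO/[CH:8]=[CH:4]/[N+](=O)[O-]`

What does one group on C6 do to the two new bonds of this ring closure? I start from the drawn structures. The methyl member joins the diene `C=CC(=C)C` to `CO/C=C/[N+](=O)[O-]`. The trifluoromethyl member joins the diene `C=CC(=C)C(F)(F)F` to the same partner. Written with labels, the methyl reaction is `C[C:6]([CH:1]=[CH2:2])=[CH2:3].CO/[CH:8]=[CH:4]/[N+](=O)[O-]>>CO[C@@H:8]1[CH2:2][CH:1]=[C:6](C)[CH2:3][C@H:4]1[N+](=O)[O-]`. C2-C8 forms and C3-C4 forms. C1-C6 rises to a double bond. C2-C1, C6-C3 and C8-C4 each drop to a single bond. The product holds a ring of six atoms.

One thing varies: the group on C6, methyl in one member and trifluoromethyl in the other. C6 itself forms no new bond. It is bonded to C3, an atom that gains a bond. C1 stands between C6 and C2, the other atom of the diene that gains a bond. I have three questions. What happens to the barrier? Which new bond answers to the change? Where does the step end?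

I need energies now: what follows is electronic energy at ωB97M-V/def2-TZVP on geometries from B3LYP-D3(BJ)/def2-SVP in the gas phase wherever nothing else is named, with each barrier counted from the separated molecules. The calculation says that going from the methyl member to the trifluoromethyl member lowers the barrier in electronic energy above the separated molecules at ωB97M-V/def2-TZVP//B3LYP-D3(BJ)/def2-SVP in the gas phase by 2.6 kcal/mol, from 23.5 kcal/mol to 20.9 kcal/mol.

Now each transition state, bond by bond. C3 sits right beside the changed group, and I begin there. In the optimised structures, C3-C4 at the transition state of the trifluoromethyl member, 2.23 Å, is shorter than that bond at the transition state of the methyl member, 2.30 Å. Then I go to the other end of the diene. C2-C8 at the transition state of the methyl member, 2.10 Å, is shorter than that bond at the transition state of the trifluoromethyl member, 2.18 Å. Now I set the two bonds of each member side by side. C2-C8 at the transition state of the methyl member, 2.10 Å, is shorter than C3-C4, 2.30 Å, and C3-C4 at the transition state of the trifluoromethyl member, 2.23 Å, is longer than C2-C8, 2.18 Å.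

How far have the bonds come? Bond orders are Wiberg bond orders in the IAO basis, at B3LYP-D3(BJ)/def2-SVP. The mean share of their change in bond order that the two forming bonds have made at the transition state of the methyl member, 38%, and that at the transition state of the trifluoromethyl member, 37%, are about the same. Which bond has come further in the trifluoromethyl member? At the transition state of the trifluoromethyl member, C2-C8 and C3-C4 are about equally far along. How evenly do the bonds change? The synchronicity at the transition state of the trifluoromethyl member, 0.98, is larger than that at the transition state of the methyl member, 0.86. And the place on the path? The transition state is early in both members.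

Where does the step end? In the calculation, the reaction energy in electronic energy between the separate, relaxed molecules of the two sides at ωB97M-V/def2-TZVP//B3LYP-D3(BJ)/def2-SVP in the gas phase for the trifluoromethyl member, -47.5 kcal/mol, is lower than that for the methyl member, -46.1 kcal/mol.

Does the C2-C8 distance go along with the barrier in this pair?

In this pair the lower barrier in electronic energy above the separated molecules at ωB97M-V/def2-TZVP//B3LYP-D3(BJ)/def2-SVP in the gas phase goes with the longer C2-C8 distance at the transition state.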